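The bonds we have to make stand in the reaction on the board, `COC(=O)[N-:3]/[N+:1](C)=[N:2]/C.C1C[CH:9]=[CH:7]O1>>COC(=O)[N:3]1[N:1](C)[N:2](C)[C@H:7]2OCC[C@@H:9]12`: N2-C7 and N3-C9 are the two new bonds. Nothing has to break outright, but as drawn, N2-N1 drops to a single bond and C7-C9 drops to a single bond. N3 carries the ester group and the negative formal charge, N1 carries a methyl group and the positive formal charge, and N2 carries a methyl group. C7 is the alkene carbon bonded to the ring oxygen.

The step drawn here, read from left to right, is a 1,3-dipolar cycloaddition of an azimine to an alkene.

We take the endo saddle point and the minima on both sides as optimised at B3LYP-D3(BJ)/def2-SVP, and every other level on our board is a single point on those structures. Two questions stand open. How high is the saddle point, and how far does that number differ from level to level? We also want the energy between the two sides of the step.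

Barriers are counted from the separated molecules; unless something else is named they are given in electronic energy, in the gas phase, at B3LYP-D3(BJ)/def2-SVP.

We begin with the level that supplied the structures. The saddle point has a barrier of 4.0 kcal/mol in electronic energy above the separated molecules at B3LYP-D3(BJ)/def2-SVP in the gas phase. Across the whole step, the calculation gives a reaction energy of -49.0 kcal/mol in electronic energy between the separate, relaxed molecules of the two sides at B3LYP-D3(BJ)/def2-SVP in the gas phase.

Now we keep the structures and exchange only the basis set. The saddle point then has a barrier of 4.6 kcal/mol in electronic energy above the separated molecules at B3LYP-D3(BJ)/6-31G(d)//B3LYP-D3(BJ)/def2-SVP in the gas phase. For the whole step, we write down a reaction energy of -47.1 kcal/mol in electronic energy between the separate, relaxed molecules of the two sides at B3LYP-D3(BJ)/6-31G(d)//B3LYP-D3(BJ)/def2-SVP in the gas phase. How large is the shift in the barrier? Set against B3LYP-D3(BJ)/def2-SVP, B3LYP-D3(BJ)/6-31G(d)//B3LYP-D3(BJ)/def2-SVP moves the barrier, counted from the separated molecules, by 0.6 kcal/mol, which counts as about the same, both in electronic energy in the gas phase.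

Our third level has a different functional and a different basis set in its name. On the same structures, the saddle point has a barrier of 10.8 kcal/mol in electronic energy above the separated molecules at M06-2X/6-311+G(d,p)//B3LYP-D3(BJ)/def2-SVP in the gas phase. For the whole step, we now have a reaction energy of -51.7 kcal/mol in electronic energy between the separate, relaxed molecules of the two sides at M06-2X/6-311+G(d,p)//B3LYP-D3(BJ)/def2-SVP in the gas phase. What is the shift this time? Set against B3LYP-D3(BJ)/def2-SVP, M06-2X/6-311+G(d,p)//B3LYP-D3(BJ)/def2-SVP raises the barrier, counted from the separated molecules, by 6.7 kcal/mol, both in electronic energy in the gas phase.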